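In `[cH:10]1[cH:4][n:8][n:3][cH:2][n:6]1.C[Si](C)(C)[C:5](C)=[CH2:1]>>C[Si](C)(C)[C@@:5]1(C)[C@@H:4]2[CH:10]=[N:6][C@@H:2]([N:3]=[N:8]2)[CH2:1]1`, C5 of the alkene carries a methyl group and a trimethylsilyl group, and C1 is a bare methylene end. In the six-membered ring, C2 sits between N3 and N6, and C4 sits between N8 and C10. Two bonds must form, C4-C5 and C2-C1, and these bridge the ring across C2 and C4. N8-N3 and C10-N6 rise to double bonds in the product, while C1-C5 drops to a single bond and the ring bonds at C2 and C4 end up single. As drawn, from left to right, this step is a Diels-Alder reaction of an azine with an alkene.

From these structures one would expect a barrier set by two opposing effects. The forecaster reasoned that the groups on the alkene and the low-lying vacant orbital of the ring should bring the frontier orbitals closer and ease the reaction. It expected the quaternary center forming at C5 to cost energy and keep the barrier from being low. For the reaction energy, the forecaster reasoned that trading two pi bonds for two sigma bonds would be favorable. It expected the lost stabilization of the ring and the quaternary silyl-bearing carbon to trim that gain.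

The level is ωB97M-V/def2-TZVP//B3LYP-D3(BJ)/def2-SVP in the gas phase and the energies are given in electronic energy, unless something else is named; a barrier is counted from the separated molecules. The calculation finds a 17.5 kcal/mol barrier in electronic energy above the separated molecules at ωB97M-V/def2-TZVP//B3LYP-D3(BJ)/def2-SVP in the gas phase. The blind forecast of 25.0 kcal/mol for the barrier in electronic energy above the separated molecules at ωB97M-V/def2-TZVP//B3LYP-D3(BJ)/def2-SVP in the gas phase lies 7.5 kcal/mol over the calculated value.

The first correction yields a 19.4 kcal/mol barrier in electronic energy with zero-point energy above the separated molecules at ωB97M-V/def2-TZVP//B3LYP-D3(BJ)/def2-SVP in the gas phase. The next kind of energy yields an 18.4 kcal/mol barrier in enthalpy above the separated molecules at ωB97M-V/def2-TZVP//B3LYP-D3(BJ)/def2-SVP in the gas phase. The step to free energy brings a 34.0 kcal/mol barrier in free energy (harmonic, 1 atm) above the separated molecules at ωB97M-V/def2-TZVP//B3LYP-D3(BJ)/def2-SVP in the gas phase. The treatment of low modes after Grimme gives each vibration an entropy between that of a harmonic oscillator and that of a free rotor, nearer the rotor the softer the vibration, while zero-point energy and enthalpy stay harmonic. That treatment leads to a 34.0 kcal/mol barrier in free energy (low modes after Grimme, 1 atm) above the separated molecules at ωB97M-V/def2-TZVP//B3LYP-D3(BJ)/def2-SVP in the gas phase. A change of standard state leads to a 32.1 kcal/mol barrier in free energy (harmonic, 1 M) above the separated molecules at ωB97M-V/def2-TZVP//B3LYP-D3(BJ)/def2-SVP in the gas phase. The low-mode treatment at that standard state leaves a 32.1 kcal/mol barrier in free energy (low modes after Grimme, 1 M) above the separated molecules at ωB97M-V/def2-TZVP//B3LYP-D3(BJ)/def2-SVP in the gas phase.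

Turning to the level of theory, keeping the structures of the saddle point and of the minima on both sides as B3LYP-D3(BJ)/def2-SVP gave them, the barrier in electronic energy above the separated molecules in the gas phase is 13.2 kcal/mol at B3LYP-D3(BJ)/def2-SVP, 13.2 kcal/mol at B3LYP-D3(BJ)/6-31G(d), 9.7 kcal/mol at PBE0-D3(BJ)/def2-SVP, 13.4 kcal/mol at PBE0-D3(BJ)/def2-TZVP and 17.5 kcal/mol at ωB97M-V/def2-TZVP. Taken one at a time, in electronic energy in the gas phase, the change from B3LYP-D3(BJ)/def2-SVP to B3LYP-D3(BJ)/6-31G(d)//B3LYP-D3(BJ)/def2-SVP moves the barrier, counted from the separated molecules, by 0.0 kcal/mol, which counts as about the same. Next, in electronic energy in the gas phase, the change from B3LYP-D3(BJ)/def2-SVP to PBE0-D3(BJ)/def2-SVP//B3LYP-D3(BJ)/def2-SVP lowers the barrier, counted from the separated molecules, by 3.5 kcal/mol. Finally, in electronic energy in the gas phase, the change from B3LYP-D3(BJ)/def2-SVP to PBE0-D3(BJ)/def2-TZVP//B3LYP-D3(BJ)/def2-SVP moves the barrier, counted from the separated molecules, by 0.2 kcal/mol, which counts as about the same.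

The path closes with a reaction energy in electronic energy between the minima at the two ends of the path at ωB97M-V/def2-TZVP//B3LYP-D3(BJ)/def2-SVP in the gas phase that comes to -11.9 kcal/mol. The geometry search itself yields a reaction energy in electronic energy between the minima at the two ends of the path at B3LYP-D3(BJ)/def2-SVP in the gas phase that comes to -5.7 kcal/mol. The two sides as free molecules have a reaction energy in electronic energy between the separate, relaxed molecules of the two sides at ωB97M-V/def2-TZVP//B3LYP-D3(BJ)/def2-SVP in the gas phase that comes to -17.3 kcal/mol. The blind forecast of -18.0 kcal/mol for the reaction energy in electronic energy between the separate, relaxed molecules of the two sides at ωB97M-V/def2-TZVP//B3LYP-D3(BJ)/def2-SVP in the gas phase lies 0.7 kcal/mol under the calculated value and counts as a hit.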